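`COC(=O)[C@@]1(CO)C[C@H:9]2[CH:2]=[CH:4][C@@H:6]1[N:1]=[N:7]2`

The question is how high the barrier and the reaction energy of the step below come out at each of several levels of theory, when the same optimised structures are treated at every level.

The reacting atoms sit in a bridged ring system. C6 and C9 are its two bridgeheads; C6 carries N1 and C9 carries N7, and N7-N1 is drawn as a double bond. C6 is also bonded to a quaternary ring carbon that bears the ester group and a hydroxymethyl group. C9 is bonded to a ring methylene, which leads to that same quaternary carbon. On the third side, C4-C2 is drawn as a double bond, with C4 on C6 and C2 on C9. The step as drawn is `COC(=O)[C@@]1(CO)C[C@H:9]2[CH:2]=[CH:4][C@@H:6]1[N:1]=[N:7]2>>COC(=O)[C@@]1(CO)C[CH:9]=[CH:2][CH:4]=[CH:6]1.[N:7]#[N:1]`.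

Two bonds break, C9-N7 and N1-C6. N7-N1 becomes the triple bond of dinitrogen, C9-C2 and C6-C4 each rise to a double bond, and C4-C2 drops to a single bond. What remains is a six-membered ring with two double bonds. The step drawn here, read from left to right, is a retro-Diels-Alder loss of dinitrogen from the bridged adduct of an azine and an alkene or allene.

The saddle point and the minima on both sides were optimised at B3LYP-D3(BJ)/def2-SVP in the gas phase, and each other level is a single point on those structures. How high is the barrier at each level? What reaction energy does each level give? How large is each shift against the geometry's own level?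

Here the level is B3LYP-D3(BJ)/def2-SVP in the gas phase, energies are told in electronic energy and a barrier is measured from the reactant at its lowest located minimum, save where something else is named. One set of structures, the saddle point and the minima on both sides as optimised at B3LYP-D3(BJ)/def2-SVP, gives a barrier in electronic energy above the reactant at its lowest located minimum in the gas phase of 8.2 kcal/mol at B3LYP-D3(BJ)/def2-SVP, 7.2 kcal/mol at B3LYP/6-31G(d), 7.7 kcal/mol at B3LYP-D3(BJ)/6-31G(d), 11.1 kcal/mol at M06-2X/6-31G(d), 13.3 kcal/mol at ωB97X-D/def2-SVP and 11.9 kcal/mol at ωB97X-D/def2-TZVP.

Now the reaction energies, in the same order of levels. The geometry's own level gives a reaction energy of -34.6 kcal/mol at B3LYP-D3(BJ)/def2-SVP in the gas phase, in electronic energy, between the separate, relaxed molecules of the two sides. Two single points come to a reaction energy of -39.0 kcal/mol at B3LYP/6-31G(d)//B3LYP-D3(BJ)/def2-SVP in the gas phase, in electronic energy, between the separate, relaxed molecules of the two sides and a reaction energy of -33.1 kcal/mol at B3LYP-D3(BJ)/6-31G(d)//B3LYP-D3(BJ)/def2-SVP in the gas phase, in electronic energy, between the separate, relaxed molecules of the two sides. The next single point yields a reaction energy of -33.4 kcal/mol at M06-2X/6-31G(d)//B3LYP-D3(BJ)/def2-SVP in the gas phase, in electronic energy, between the separate, relaxed molecules of the two sides. The remaining two give a reaction energy of -32.7 kcal/mol at ωB97X-D/def2-SVP//B3LYP-D3(BJ)/def2-SVP in the gas phase, in electronic energy, between the separate, relaxed molecules of the two sides and a reaction energy of -38.5 kcal/mol at ωB97X-D/def2-TZVP//B3LYP-D3(BJ)/def2-SVP in the gas phase, in electronic energy, between the separate, relaxed molecules of the two sides.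

Now the shifts of the barrier against the geometry's own level. In electronic energy in the gas phase, the change from B3LYP-D3(BJ)/def2-SVP to B3LYP-D3(BJ)/6-31G(d)//B3LYP-D3(BJ)/def2-SVP moves the barrier, counted from the reactant at its lowest located minimum, by 0.5 kcal/mol: the two values count as about the same. Next, in electronic energy in the gas phase, the change from B3LYP-D3(BJ)/def2-SVP to M06-2X/6-31G(d)//B3LYP-D3(BJ)/def2-SVP raises the barrier, counted from the reactant at its lowest located minimum, by 2.9 kcal/mol. Then, in electronic energy in the gas phase, the change from B3LYP-D3(BJ)/def2-SVP to ωB97X-D/def2-SVP//B3LYP-D3(BJ)/def2-SVP raises the barrier, counted from the reactant at its lowest located minimum, by 5.1 kcal/mol. Finally, in electronic energy in the gas phase, the change from B3LYP-D3(BJ)/def2-SVP to ωB97X-D/def2-TZVP//B3LYP-D3(BJ)/def2-SVP raises the barrier, counted from the reactant at its lowest located minimum, by 3.7 kcal/mol.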